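`[Au+:8]<-1(<-[CH:2]#[C:1]1C[NH:6][C:7](CNC([C@@H](CC)C)=[O:3])=[O:5])<-[P:4](C(C)C)(C(C)C)C(C)C>>[Au:8](<-[P:4](C(C)C)(C(C)C)C(C)C)/[CH:2]=[C:1]1\C[NH+:6]=[C:7](CNC(=[O:3])[C@H](C)CC)[O:5]1`

As the drawing has it, C1-O5 forms while Au8-C1 breaks. The step is the attack of an amide oxygen on an alkyne bound to gold. At the start Au8 holds triisopropylphosphine. The coordinates and energies stem from a neural network potential, OrbMol v2. The whole bears a single positive charge, and the counterion was left out. The alkyne is terminal, and its C1 carries a methylene group bonded to the amide nitrogen that bears H6. The new ring runs through C1, that methylene carbon, the nitrogen, C7 and O5. C7 also carries a side chain with a further amide, whose carbonyl oxygen is O3.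

The forecaster was given the drawing, the kind of step, the method and a note on the starting form, but no number. The forecaster read the electron-rich, bulky phosphine as a strong donor that left the alkyne only mildly electrophilic. Yet it reasoned that the positive charge and an alkyne already held closer through C2 left partial positive character on C1 and invited attack there by O5, anti to gold, in an exo closure. It judged the amide oxygen a good neutral nucleophile on a short tether, although the amide had to reach a suitable conformation and the alkyne had to bend. O3 was expected to accept a contact from H6 as that proton grew more acidic, easing the saddle point and especially the product, unless the contact already existed at the start. From this reasoning the forecaster expected a modest barrier. The step was judged clearly downhill, with a pi bond and a weak gold contact giving way to a strong sigma bond between C1 and O5, a firm gold-vinyl bond and a delocalised ring cation. Exothermic and with a low barrier, it was taken to have a fairly early saddle point, with the slippage of gold onto C2 running ahead of the new bond.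

C1-O5 runs from 2.17 Å at the top of the barrier to 1.47 Å in the final form. The guess of 2.05 Å for C1-O5 in the transition state lay 0.12 Å too short. In the starting form Au8-C1 is 2.36 Å, at the top of the barrier 2.68 Å, in the final form 3.01 Å. The forecast of 2.70 Å for Au8-C1 at the saddle point was 0.02 Å too long. Au8-C2 is 2.27 Å in the starting form, 2.13 Å at the top of the barrier and 2.06 Å in the final form. The angle Au8-C2-C1 is 79° in the starting form, 102° at the top of the barrier and 125° in the final form. At the top of the barrier the angle P4-Au8-C2 is 176°, in the final form 179°. C2-C1 is 1.22 Å in the starting form, 1.24 Å at the top of the barrier and 1.31 Å in the final form. O5-C7 is 1.23 Å in the starting form, 1.23 Å at the top of the barrier and 1.29 Å in the final form. In the starting form the contact H6···O3 is 1.9 Å, at the top of the barrier 1.9 Å, in the final form 1.8 Å.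

OrbMol v2 imitates ωB97M-V/def2-TZVPD; a small network trained at that level on similar steps corrected the electronic energies. The energy profile completes the account. The zero is the starting minimum, with gas-phase electronic energy. The step passes through a saddle point 11.2 kcal/mol above the start. The barrier belongs to a single initial conformer. For the barrier the guess was 11.0 kcal/mol, 0.2 kcal/mol too low. The end lies 4.6 kcal/mol below the start. For end minus start the forecast was -11.0 kcal/mol, 6.4 kcal/mol too low.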